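In `CC1(C)[CH:6]=[CH:2][CH:1]=[CH:4]1.CC(=O)[C:7]#[CH:3]>>CC(=O)[C:7]1=[CH:3][C@@H:6]2C(C)(C)[C@H:4]1[CH:1]=[CH:2]2` the bonds to be made are C6-C3 and C4-C7. C6-C2 and C1-C4 drop to single bonds, C2-C1 rises to a double bond, and C3-C7 drops to a double bond. In `CC1(C)[CH:6]=[CH:2][CH:1]=[CH:4]1` the carbon with the two methyl groups joins C6 and C4 in a five-membered ring, and in `[CH:3]#[C:7]C(C)=O` the acetyl group stands on C7 while C3 carries a hydrogen. As drawn, from left to right, this step is a Diels-Alder reaction with an alkyne as the dienophile. Turning an acyl group about its bond to the alkyne carbon can give more than one saddle point, and only one of them is given here, so its barrier is not shown to be the lowest; in a check of twelve reactions of ester and ketone alkynes (b3lyp-d3bj with def2-svp, three starts each, one group turned) two or three were found, the next about as high as the lowest on ten.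

How high is the saddle point of this step? Which kind of energy, which level and which medium does a number for the barrier belong to, and how far does that number move when one of them changes? Unless something else is named, an energy here is an electronic energy at ωB97M-V/def2-TZVP on geometries from B3LYP-D3(BJ)/def2-SVP in the gas phase and a barrier is counted from the separated molecules. On that convention the calculation arrives at a barrier of 17.7 kcal/mol in electronic energy above the separated molecules at ωB97M-V/def2-TZVP//B3LYP-D3(BJ)/def2-SVP in the gas phase.

Now the kinds of energy, one at a time. Zero-point energy brings a barrier of 18.9 kcal/mol in electronic energy with zero-point energy above the separated molecules at ωB97M-V/def2-TZVP//B3LYP-D3(BJ)/def2-SVP in the gas phase. Next comes a barrier of 18.4 kcal/mol in enthalpy above the separated molecules at ωB97M-V/def2-TZVP//B3LYP-D3(BJ)/def2-SVP in the gas phase. The step to free energy brings a barrier of 31.3 kcal/mol in free energy (harmonic, 1 atm) above the separated molecules at ωB97M-V/def2-TZVP//B3LYP-D3(BJ)/def2-SVP in the gas phase. The treatment of low modes after Grimme gives each vibration an entropy between that of a harmonic oscillator and that of a free rotor, the softer the vibration the closer to the rotor, while zero-point energy and enthalpy stay harmonic. That treatment yields a barrier of 31.9 kcal/mol in free energy (low modes after Grimme, 1 atm) above the separated molecules at ωB97M-V/def2-TZVP//B3LYP-D3(BJ)/def2-SVP in the gas phase. A change of standard state yields a barrier of 29.4 kcal/mol in free energy (harmonic, 1 M) above the separated molecules at ωB97M-V/def2-TZVP//B3LYP-D3(BJ)/def2-SVP in the gas phase, and with the low modes after Grimme a barrier of 30.0 kcal/mol in free energy (low modes after Grimme, 1 M) above the separated molecules at ωB97M-V/def2-TZVP//B3LYP-D3(BJ)/def2-SVP in the gas phase.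

What happens on the same geometries at other levels? Side by side, the barrier in electronic energy above the separated molecules in the gas phase, always with the saddle point and the minima on both sides as optimised at B3LYP-D3(BJ)/def2-SVP, comes to 10.2 kcal/mol at B3LYP-D3(BJ)/def2-SVP, 13.8 kcal/mol at M06-2X/6-31G(d), 17.4 kcal/mol at ωB97X-D/6-311+G(d,p) and 17.7 kcal/mol at ωB97M-V/def2-TZVP. Against the geometries' own level, in electronic energy in the gas phase, the change from B3LYP-D3(BJ)/def2-SVP to M06-2X/6-31G(d)//B3LYP-D3(BJ)/def2-SVP raises the barrier, counted from the separated molecules, by 3.6 kcal/mol. In a second comparison with that reference, in electronic energy in the gas phase, the change from B3LYP-D3(BJ)/def2-SVP to ωB97X-D/6-311+G(d,p)//B3LYP-D3(BJ)/def2-SVP raises the barrier, counted from the separated molecules, by 7.2 kcal/mol.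

Solvent comes last, through two continuum models. The conductor-like model comes first: going from the gas phase to a conductor-like polarizable continuum model of acetonitrile at B3LYP-D3(BJ)/def2-SVP, in electronic energy, moves the barrier, counted from the separated molecules, by 0.1 kcal/mol: the two values count as about the same, and going from the gas phase to a conductor-like polarizable continuum model of toluene at B3LYP-D3(BJ)/def2-SVP, in electronic energy, moves the barrier, counted from the separated molecules, by 0.1 kcal/mol: the two values count as about the same. With the other model, going from the gas phase to the SMD (solvation model based on density) continuum model of acetonitrile at B3LYP-D3(BJ)/def2-SVP, in electronic energy, moves the barrier, counted from the separated molecules, by 0.5 kcal/mol: the two values count as about the same, and going from the gas phase to the SMD (solvation model based on density) continuum model of toluene at B3LYP-D3(BJ)/def2-SVP, in electronic energy, moves the barrier, counted from the separated molecules, by 0.9 kcal/mol: the two values count as about the same.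

The path leads to `CC(=O)C1=C[C@H]2C=C[C@@H]1C2(C)C`. The step shows a reaction energy that comes to -36.8 kcal/mol in electronic energy between the minima at the two ends of the path at ωB97M-V/def2-TZVP//B3LYP-D3(BJ)/def2-SVP in the gas phase. The geometries' own level gives a reaction energy that comes to -36.0 kcal/mol in electronic energy between the minima at the two ends of the path at B3LYP-D3(BJ)/def2-SVP in the gas phase.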